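`N#CC/[C:7]([CH2:3]C#N)=[O+:1]/[O-:8]>>N#CC/[C:7](=[CH:3]\C#N)[O:1][OH:8]`

`CC/[C:7]([CH2:3]C)=[O+:1]/[O-:8]>>CC/[C:7](=[CH:3]\C)[O:1][OH:8]`

Read from left to right, both reactions drawn here are of one class: each is a 1,4-shift of a hydrogen from the syn alkyl group of a carbonyl oxide to its end oxygen.

The two structures differ in the group on C3: a cyano group in the cyano member, a methyl group in the methyl member. The second arm on C7 carries the same group on its methylene carbon. Each reactant is a carbonyl oxide: C7 is doubly bonded to O1, which bears a positive formal charge, and O1 is joined to O8, which bears a negative one. C3 is bonded to C7 and holds H3. In both reactions H3-O8 forms and H3-C3 breaks, C3-C7 rises to a double bond and C7-O1 drops to a single bond. The varied group stands directly on a reacting atom, C3, the atom that gives up H3. Each product is an alkene between C3 and C7 with a hydroperoxide group on C7, joined through O1 and ending in the former H3 on O8; neither oxygen bears a formal charge.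

All barriers here are electronic energies in the gas phase; each structure is the one optimised at B3LYP-D3(BJ)/def2-SVP, whatever the level of its energy; both members' barriers are counted from the reactant at its lowest located minimum; at 1.0 kcal/mol or less a gap counts as too close to call.

At B3LYP-D3(BJ)/def2-SVP the barrier is 11.1 kcal/mol for the cyano member and 15.8 kcal/mol for the methyl member; between the two lies a gap of 4.7 kcal/mol, the cyano member being the lower.

The cyano member comes to a barrier of 11.5 kcal/mol at ωB97M-V/def2-TZVP, the methyl member to one of 16.1 kcal/mol: the two lie 4.6 kcal/mol apart, and the cyano member has the lower barrier.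

The barriers move by +0.4 kcal/mol for the cyano member and by +0.3 kcal/mol for the methyl member between B3LYP-D3(BJ)/def2-SVP and ωB97M-V/def2-TZVP; the methyl member's barrier less the cyano member's makes a gap of +4.7 kcal/mol before the change and of +4.6 kcal/mol after, a move of 0.1 kcal/mol.

For the 82 pairs counted in this class, which 38 reactions make up, a single barrier moves by a median of 0.4 kcal/mol, the gap of a pair by a median of 0.7 kcal/mol, signs left aside; eight of ten gaps stay within 1.2 kcal/mol; the order that is called at B3LYP-D3(BJ)/def2-SVP, in 54 pairs, stands at ωB97M-V/def2-TZVP in 50, is turned round in none and is too close to call in 4; this pair is one of those counted.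

Should a further pair of this class come up, the gap at B3LYP-D3(BJ)/def2-SVP carries over to ωB97M-V/def2-TZVP as it is, within 1.2 kcal/mol in eight cases of ten; the barriers themselves move no further in this class: 0.4 kcal/mol in the median against 0.7 kcal/mol; these numbers are on the change of level alone, not on how true either level is.

Here the gap moves by 0.1 kcal/mol, which is within the allowance of 1.2 kcal/mol; the order of the two holds, with the cyano member the lower at B3LYP-D3(BJ)/def2-SVP as at ωB97M-V/def2-TZVP.

How often such an estimate holds was counted on some computed cases of the class; for further cases it may hold less often.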